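In `CC(=O)N(C)[C:3](/[CH:8]=[CH:4]\[CH:6]=[CH2:1])=[CH2:2]>>CC(=O)N(C)[C:3]1=[CH:8][CH:4]=[CH:6][CH2:1][CH2:2]1` one bond has to be made, C1-C2, and no bond breaks. Everything else is a change of order. C1-C6 drops to a single bond. C4-C8 drops to a single bond. C3-C2 drops to a single bond. C6-C4 rises to a double bond. C8-C3 rises to a double bond.

What carries these changes? The reactant `[CH2:1]=[CH:6]/[CH:4]=[CH:8]\[C:3](=[CH2:2])N(C)C(C)=O` is an open chain of six carbons, read in the order C1, C6, C4, C8, C3, C2. Its three double bonds, C1-C6, C4-C8 and C3-C2, alternate with two single bonds, C6-C4 and C8-C3. The two ends of the chain, C1 and C2, are both methylene carbons. The central double bond C4-C8 is drawn cis, with C6 and C3 on the same side of it.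

Where does the substituent stand? C3 bears the nitrogen of an amide, and that nitrogen also carries a methyl group and an acetyl group. None of the bonds at the nitrogen is among those that change, and no hydrogen changes its carbon.

What comes out? The product `CC(=O)N(C)[C:3]1=[CH:8][CH:4]=[CH:6][CH2:1][CH2:2]1` has a six-membered ring, made of C1, C2, C3, C8, C4 and C6 in that order around the ring. Its two double bonds are C8-C3 and C6-C4, joined through the single bond C4-C8. C1 and C2 are now two neighbouring methylene carbons, and the amide nitrogen stays on C3, which is now a ring atom.

How high is the barrier to this closure? Each number in a solvent rests on single points at the gas-phase geometries, in electronic energy at B3LYP-D3(BJ)/def2-SVP, and is set against the gas phase; the barrier is counted from the minimum at the reactant end of the path; up to 0.5 kcal/mol counts as about the same. The calculation gives the closure of C1-C2 a barrier of 18.0 kcal/mol in the gas phase. The conductor-like model lowers the barrier by 0.4 kcal/mol in acetonitrile and lowers it by 0.2 kcal/mol in toluene: both count as about the same as in the gas phase. SMD lowers the barrier by 0.8 kcal/mol in acetonitrile and lowers it by 0.6 kcal/mol in toluene. Which of the two continuum models is used, the conductor-like one or SMD, moves the barrier by no more than 0.5 kcal/mol for either solvent. The bond that closes the ring is C1-C2, between the two methylene ends of the chain.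

By charge is meant the IAO charge. The labelled atoms as drawn are the six chain carbons C1, C2, C3, C4, C6 and C8; at them C1-C2 forms, and the five bonds C6-C4, C8-C3, C1-C6, C4-C8 and C3-C2 change their order. Signs aside, the labelled atoms bear about as much charge at the transition state as at the reactant end of the path. Take 100 steps computed alike whose labelled atoms bear about as much charge, signs aside, at the transition state: acetonitrile in the conductor-like model lowers the barrier in 51 of them, leaves it about the same in 33 and raises it in 16; this step is among the 33 with about the same barrier; in SMD acetonitrile lowers this step's barrier.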